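Read from the drawing, `C[Si](C)(C)C[n:5]1[n:8][n:1][c:2](C)[n:6]1>>C[Si](C)(C)C[N-:5][N+:6]#[C:2]C.[N:1]#[N:8]`, the reacting atoms carry two groups beyond their ring bonds: a trimethylsilylmethyl group on N5 and a methyl group on C2. As drawn, from left to right, this step is a loss of dinitrogen from a 2-substituted tetrazole to a nitrile imine. The reactant is a five-membered ring of four nitrogen atoms and one carbon atom, joined in the order N5, N8, N1, C2, N6 and back to N5. N5 bears its substituent through the methylene carbon and has N8 and N6 as ring neighbours; C2 has N1 and N6 as ring neighbours. Two bonds break, C2-N1 and N5-N8, one at each end of the N8-N1 unit. N8 and N1 leave as dinitrogen, a neutral molecule with a triple bond between them. The other product is an open chain in which C2-N6 is drawn as a triple bond, N6 bears a formal positive charge and N5 a formal negative charge. Barriers from the reactant at its lowest located minimum, in electronic energy, in the gas phase, on geometries optimised at B3LYP-D3(BJ)/def2-SVP. From B3LYP-D3(BJ)/def2-SVP to ωB97M-V/def2-TZVP this step's barrier goes from 45.3 kcal/mol to 52.2 kcal/mol: by +6.9 kcal/mol. The moves of 274 steps computed alike in its class have the median +7.9 kcal/mol; between +7.0 kcal/mol and +9.0 kcal/mol fall eight of ten moves: this step lies under the lower end of that span. Take the barrier at B3LYP-D3(BJ)/def2-SVP of a next step computed alike and add the median of its class; the barrier at ωB97M-V/def2-TZVP should lie within 1.1 kcal/mol of that: for eight of ten or more of the counted steps the allowance was enough. With no median added, this step's two barriers, 45.3 kcal/mol and 52.2 kcal/mol, are 6.9 kcal/mol apart; the sum with the median, 53.2 kcal/mol, is 1.0 kcal/mol off, within the allowance; the allowance is the greater distance from the median to an end of the span, so a step past the end nearer the median may still lie within it. This step belongs to the 274 steps counted.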